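Start with the left-hand structure, `C[N+:2](=[CH2:9])[C-:3](C(F)(F)F)[C:4](C1CC1)=[O:5]`, and go through it atom by atom, the way you do at the board. N2 carries the formal positive charge, a methyl group and a double bond to C9, a methylene end. Next to N2 stands C3, with the formal negative charge and the trifluoromethyl group. Next to C3 stands C4, which bears the cyclopropyl group and a double bond to O5.

Now set the right-hand structure beside it: `C[N:2]1[CH2:9][O:5][C:4](C2CC2)=[C:3]1C(F)(F)F`. What is new on C9? A bond to O5. So C9-O5 forms, and N2, C9, O5, C4 and C3 are linked in one ring. Count the ring in the right-hand structure and you get five members. What else differs in the drawing? N2-C9 drops to a single bond, C4-O5 drops to a single bond, and C3-C4 rises to a double bond. The formal charges are gone on the right, and the methyl, trifluoromethyl and cyclopropyl groups stay on N2, C3 and C4.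

As drawn, from left to right, this step is a ring closure of an acyl azomethine ylide to a 4-oxazoline.

That much you can read off the drawing. The path itself has to come from the calculation, and two conventions go with it. Here the level is B3LYP-D3(BJ)/def2-SVP in the gas phase, energies are told in electronic energy and a barrier is measured from the minimum at the reactant end of the path, save where something else is named. The bond orders are of Wiberg's kind, in the IAO basis. The path has a single stage.

Take the path from the reactant end, and keep your eye on C9 and O5. Where does the transition state lie? The transition state lies at 46% of the stretch of the path in which the bonds change. Read C9-O5 at that point: 46% into the stretch of the path in which the bonds change, the electronic energy at B3LYP-D3(BJ)/def2-SVP in the gas phase stands at 4.0 kcal/mol above the minimum at the reactant end of the path; C9-O5 is 2.05 Å long (bond order 0.35).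

How high is the barrier? The calculation puts the climb at a barrier of 4.0 kcal/mol above the minimum at the reactant end of the path, in electronic energy at B3LYP-D3(BJ)/def2-SVP in the gas phase. Beside it stands a barrier of 1.5 kcal/mol above the minimum at the reactant end of the path, in electronic energy at ωB97M-V/def2-TZVP//B3LYP-D3(BJ)/def2-SVP in the gas phase.

How far has C9-O5 come at the transition state? At the transition state the forming bond stands at 31% of its change in bond order; under 40% counts as early and over 60% as late, so it is early; the per cent of the stretch measures something else, the place on the way. And at what place on the path has C9-O5 made half of its change? C9-O5 has made half of its change by 62% of the stretch of the path in which the bonds change.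

Stay with C9-O5: 96% into the stretch of the path in which the bonds change, the electronic energy at B3LYP-D3(BJ)/def2-SVP in the gas phase stands at 6.2 kcal/mol below the minimum at the reactant end of the path; C9-O5 is 1.53 Å long (bond order 0.83). The point at 96% of that stretch is not the path's end: its energy stands 3.9 kcal/mol above the minimum at the product end of the path. The step has a reaction energy of -10.1 kcal/mol between the minima at the two ends of the path, in electronic energy at B3LYP-D3(BJ)/def2-SVP in the gas phase.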